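In `O=[C:5]([CH:8]=[N+:7]=[N-:3])[CH2:2]C(F)F>>[N:3]#[N:7].O=[C:5]=[CH:8][CH2:2]C(F)F`, the carbonyl carbon C5 is bonded to the diazo carbon C8 and to the methylene carbon C2, and C2 carries a difluoromethyl group. The step drawn here, read from left to right, is a Wolff rearrangement. The reactant `[N-:3]=[N+:7]=[CH:8][C:5](=O)[CH2:2]C(F)F` is a diazo ketone: C8 bears one hydrogen and the nitrogen N7, which has the formal positive charge, and the terminal nitrogen N3 has the formal negative charge. Two bonds break, C2-C5 and C8-N7, and one forms, C2-C8. The methylene carbon passes from C5 to C8. C5-C8 rises to a double bond, and N7-N3 becomes the triple bond of the departing dinitrogen, `N#N`. The other product, the ketene `O=[C:5]=[CH:8][CH2:2]C(F)F`, has C5 doubly bonded to oxygen and to C8, and C8 now bears C2 and its hydrogen. Electronic energies in the gas phase, barriers from the reactant at its lowest located minimum; both levels on geometries from B3LYP-D3(BJ)/def2-SVP. Between M06-2X/def2-TZVP and ωB97M-V/def2-TZVP this step's barrier moves by -4.1 kcal/mol: from 38.2 kcal/mol to 34.1 kcal/mol. For that change the class's median is -4.0 kcal/mol over 107 steps computed alike; eight of ten lie between -4.3 kcal/mol and -3.7 kcal/mol; this step lies inside that span. What carries over to a next step computed alike is the barrier at M06-2X/def2-TZVP plus the class's median, with an allowance of 0.3 kcal/mol, as an estimate of the barrier at ωB97M-V/def2-TZVP: the sum lay that near in eight of ten or more of the steps counted. With nothing added this step's barriers at M06-2X/def2-TZVP and at ωB97M-V/def2-TZVP lie 4.1 kcal/mol apart; once the median is added the distance is 0.1 kcal/mol (the sum: 34.2 kcal/mol): within the allowance. The 107 steps counted include this step.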